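The forecaster had only the drawn structures, the bonds that change, and the method to be used; it had no number from the calculation. The starting material is `N[C:2]1=[CH:8]N[C:1](=O)[O:9]C1`, a six-membered ring in which the carbonyl carbon C1 is bonded to the ring oxygen O9 and to the ring nitrogen. That nitrogen is bonded to C8, and C8 is drawn with a double bond to C2, the carbon that carries the amino group. The product is `N[C:2]1([CH:8]2N[C:1]2=O)C[O:9]1`. To get there, C1-O9 breaks, C2-O9 forms and C1-C8 forms, while C2-C8 drops to a single bond. On paper this leaves two three-membered rings joined through C2-C8: one holds O9, C2 and the methylene carbon, the other holds C8, the nitrogen and C1.

The forecaster reasoned that making two small rings at the price of the carbamate and the enamine would leave the product well above the reactant in energy. From that it expected a late transition state. The forecaster pictured the old bond from C1 to the ring oxygen as all but gone there, and it expected the new bond from that oxygen to C2 to be drawn in quite close already. For the barrier, the forecaster thought of forced reorganisations of several bonds that create small rings, and it guessed a value typical of those.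

Now to the optimised saddle point, where the reacting atoms C1, C8, C2 and O9 form a ring of four atoms. The departing bond comes out with a C1-O9 distance of 1.90 Å at the transition state, against a C1-O9 distance of 1.36 Å at the reactant end of the path. The blind forecast of 2.15 Å for C1-O9 at the transition state is 0.25 Å longer than the calculated value. The oxygen's new partner is C2, and there the computed structure has a C2-O9 distance of 2.16 Å, to be set beside a C2-O9 distance of 1.44 Å at the product end of the path. On this contact, the blind forecast of 1.95 Å for C2-O9 at the transition state is 0.21 Å shorter than the calculated value. The third bond, the one that closes the lactam ring, stands at a C1-C8 distance of 1.52 Å.

How far has each bond come? A word on terms: by bond order is meant the Wiberg bond order in the IAO basis, by charge the IAO charge, at B3LYP-D3(BJ)/def2-SVP. Counted that way, C1-C8 has covered 90% of the way to its product bond order at the transition state, while C1-O9 has covered 65% of the way to its product bond order and C2-O9 has covered 22% of the way to its product bond order. On average the three forming and breaking bonds stand at 59% of their change in bond order. As to where the saddle point lies on the path, the blind forecast that the transition state would be late does not hold: this is a central transition state.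

That leaves the energy. Here barriers are counted from the minimum at the reactant end of the path; unless something else is named they are given in electronic energy, in the gas phase, at M06-2X/def2-TZVP//B3LYP-D3(BJ)/def2-SVP. The two ends of the path are separated by a 56.6 kcal/mol reaction energy in electronic energy between the minima at the two ends of the path at M06-2X/def2-TZVP//B3LYP-D3(BJ)/def2-SVP in the gas phase. The climb to the saddle point is a barrier in electronic energy above the minimum at the reactant end of the path at M06-2X/def2-TZVP//B3LYP-D3(BJ)/def2-SVP in the gas phase that comes to 94.2 kcal/mol. For this height, the blind forecast of 65.0 kcal/mol for the barrier in electronic energy above the minimum at the reactant end of the path at M06-2X/def2-TZVP//B3LYP-D3(BJ)/def2-SVP in the gas phase lies 29.2 kcal/mol under the calculated value.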